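`C[N:4]=[N+:6]=[N-:8].CC/[CH:7]=[CH:2]/C=O>>CC[C@@H:7]1[N:8]=[N:6][N:4](C)[C@H:2]1C=O`

`C=C[N:4]=[N+:6]=[N-:8].CC/[CH:7]=[CH:2]/C=O>>C=C[N:4]1[N:6]=[N:8][C@H:7](CC)[C@H:2]1C=O`

One class holds both reactions shown: taken from left to right as drawn, either one is a 1,3-dipolar cycloaddition of an azide to an alkene.

One change separates the two drawings: the methyl group on N4 in the methyl member is a vinyl group in the vinyl member. In both reactions the left-hand side is two separate molecules: an azide with the nitrogen chain N4, N6, N8, and an alkene with the double bond C2-C7, where C2 carries the aldehyde group and C7 the ethyl group. The right-hand side is one molecule, with a five-membered ring made of N4, N6, N8, C7 and C2. Two bonds are new there: N4-C2 forms and N8-C7 forms. No bond is gone outright. N4-N6 drops to a single bond, and C2-C7 drops to a single bond. The formal charges on N6 and N8 of the left-hand side are absent on the right-hand side. The changed group is bonded directly to N4 on both sides, an atom whose bonds change: on the left it is on the end of the azide chain, on the right on the ring nitrogen that carries the new bond to C2.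

For both members the reaction energy is taken between the separate, relaxed molecules of the two sides, right-hand side less left-hand side; the four numbers rest on the structures optimised at B3LYP-D3(BJ)/def2-SVP; what is compared throughout is the electronic reaction energy in the gas phase; reaction energies are ranked with their signs, the more negative being the lower, and not ranked at 1.0 kcal/mol or less apart.

The methyl member has a reaction energy of -24.9 kcal/mol at B3LYP-D3(BJ)/def2-SVP, the vinyl member one of -25.8 kcal/mol; with a difference of 0.9 kcal/mol no lower member is named.

At B3LYP-D3(BJ)/def2-TZVP, -18.1 kcal/mol is computed as the reaction energy of the methyl member, -19.5 kcal/mol as that of the vinyl member; the difference comes to 1.4 kcal/mol, and the lower value belongs to the vinyl member.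

The difference, the vinyl member's reaction energy less the methyl member's, is what a formal exchange would cost or give: the vinyl member's reaction forwards together with the methyl member's backwards.

The methyl member's reaction energy shifts by +6.8 kcal/mol between B3LYP-D3(BJ)/def2-SVP and B3LYP-D3(BJ)/def2-TZVP; the vinyl member's shifts by +6.3 kcal/mol; with its sign, the difference is -0.9 kcal/mol before and -1.4 kcal/mol after the change, 0.5 kcal/mol apart.

The count for this class covers 490 pairs built from 505 reactions: by size, reaction energies shift by 6.8 kcal/mol in the median and differences change by 0.4 kcal/mol; eight in ten differences change by no more than 0.9 kcal/mol; of 350 pairs with a lower member at B3LYP-D3(BJ)/def2-SVP, that member is still the lower at B3LYP-D3(BJ)/def2-TZVP in 299, the other one in 1, and the call is too close in 50; this pair was itself counted.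

Given a further pair from this class, the difference at B3LYP-D3(BJ)/def2-SVP serves as the estimate at B3LYP-D3(BJ)/def2-TZVP, to within 0.9 kcal/mol eight times out of ten; in 299 of the 350 ranked pairs the lower member stays the same; for a single reaction energy the median shift is 6.8 kcal/mol, two times the difference's 0.4 kcal/mol or more; whether either level is right in itself, these counts do not say.

Held against that rule, this pair's difference changes by 0.5 kcal/mol, within the rule's 0.9 kcal/mol; no ranking can be given at B3LYP-D3(BJ)/def2-SVP; at B3LYP-D3(BJ)/def2-TZVP the vinyl member is the lower.

How often such an estimate holds was counted on some computed cases of the class; for further cases it may hold less often.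

For steps of this kind the more reliable ωB97M-V/def2-TZVP puts the reaction energy about 10 kcal/mol lower than B3LYP-D3(BJ)/def2-TZVP does.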